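`FC(F)(F)C(F)(F)[CH:3]=[CH2:4].Fc1cc(F)cc([C:8](=[O:6])[O:5][OH:10])c1>>FC(F)(F)C(F)(F)[C@@H:3]1[CH2:4][O:10]1.Fc1cc(F)cc([C:8]([OH:6])=[O:5])c1`

`CC(=O)O[CH:3]=[CH2:4].Fc1cc(F)cc([C:8](=[O:6])[O:5][OH:10])c1>>CC(=O)O[C@H:3]1[CH2:4][O:10]1.Fc1cc(F)cc([C:8]([OH:6])=[O:5])c1`

The two reactions drawn here belong to one class: read from left to right, each is an epoxidation of an alkene by a peracid (the Prilezhaev reaction).

The oxidant stays the same in both reactions: a peracid built on a benzene ring that carries two fluorine atoms. C8 is its carbonyl carbon and O6 its carbonyl oxygen, and C8 also holds the peroxy chain, in which O5 is joined to O10 and O10 carries H10. The alkene is a vinyl unit in both members, with C3 joined by a double bond to the methylene end C4.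

The bond changes are the same for both members. O10 is the atom handed over to the alkene: C4-O10 forms and C3-O10 forms, while C4-C3 drops to a single bond. On the peracid side, O10-O5 breaks and O10-H10 breaks, and H10-O6 forms. O5-C8 rises to a double bond and C8-O6 drops to a single bond.

The one group that is changed stands on C3. In the pentafluoroethyl member it is a pentafluoroethyl group, attached through carbon. In the acetoxy member it is an acetoxy group, attached through its ester oxygen, which makes that alkene vinyl acetate. In both members the group sits directly on an atom that gains a bond, and C4 carries hydrogens alone.

One product is an epoxide, a three-membered ring of two carbons and one oxygen, with the group still in place on its ring carbon. The other, the same for both members, is the carboxylic acid of the difluorinated ring.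

At 1.0 kcal/mol or less a gap counts as too close to call; one set of geometries, from the gas phase, serves both media; a barrier means, for both members, the height above the separated molecules; the barriers are given in electronic energy, all of them at B3LYP-D3(BJ)/def2-SVP.

In the gas phase the barrier is 16.1 kcal/mol for the pentafluoroethyl member and 9.8 kcal/mol for the acetoxy member: the acetoxy member has the lower barrier, by 6.3 kcal/mol.

In a conductor-like polarizable continuum model of acetonitrile the calculation gives 14.5 kcal/mol for the pentafluoroethyl member and 9.4 kcal/mol for the acetoxy member; between the two lies a gap of 5.1 kcal/mol, the acetoxy member being the lower.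

With the change of medium the pentafluoroethyl member's barrier moves by -1.6 kcal/mol and the acetoxy member's by -0.4 kcal/mol; the gap, the acetoxy member's barrier less the pentafluoroethyl member's, goes from -6.3 kcal/mol to -5.1 kcal/mol: a move of 1.2 kcal/mol.

Among 539 counted pairs that 397 reactions of the class form, a gap moves by 0.5 kcal/mol in the median where a barrier moves by 1.7 kcal/mol (sizes alone), and by 1.3 kcal/mol or less in eight pairs of ten; among the 380 pairs with a called gap in the gas phase the order is the same in the conductor-like model of acetonitrile for 320, the other way round for 3 and too close to call for 57; this pair is one of those counted.

Turning to a further pair of the class, the estimate of the gap in the conductor-like model of acetonitrile is the gap in the gas phase, to within 1.3 kcal/mol in eight cases of ten; a single barrier is another matter: its median move, 1.7 kcal/mol, is at least twice the gap's, 0.5 kcal/mol; what is counted is what the change of medium does to a pair's gap, not the error of the continuum model.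

The gap of this pair moves by 1.2 kcal/mol, which lies within the 1.3 kcal/mol that covers eight cases of ten; the order of the two holds, with the acetoxy member the lower in the gas phase as in the conductor-like model of acetonitrile.

How often such an estimate holds was counted on some computed cases of the class; for further cases it may hold less often.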